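Let us start with what is drawn on the board. Both molecules, `C[C@@:7]1(C(F)F)[CH:9]=[CH:4][O:2]1` and `C[C@@:7]1(c2cccc(Cl)c2)[CH:9]=[CH:4][O:2]1`, hold a four-membered ring with one oxygen in it. The ring atoms are O2, C4, C9 and C7, and C4 and C9 share the double bond. C7 carries a methyl group in both molecules. Beside that methyl group we write a difluoromethyl group in one molecule and a 3-chlorophenyl group in the other. The one change therefore sits directly on C7, an atom at one end of a bond that breaks.

We write the step out for the difluoromethyl member: `C[C@@:7]1(C(F)F)[CH:9]=[CH:4][O:2]1>>C/[C:7](C(F)F)=[CH:9]/[CH:4]=[O:2]`. O2-C7 breaks, O2-C4 rises to a double bond, C9-C7 rises to a double bond, and C4-C9 drops to a single bond. The ring is gone, and we are left with an open chain.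

What would the group on C7 do to this? The forecaster pictured the breaking bond as strongly polarised. It reasoned that C7 would take on partial positive character. It expected the 3-chlorophenyl ring to delocalise that charge and to conjugate with the forming double bond. The forecaster judged that the meta chlorine would only slightly blunt this effect. It thought that the difluoromethyl group would destabilise a cationic C7, with no pi system to donate and two fluorines pulling through the sigma framework. The forecaster concluded that the 3-chlorophenyl member should have the lower barrier, and it guessed a figure for the gap.

The level is ωB97M-V/def2-TZVP//B3LYP-D3(BJ)/def2-SVP in the gas phase and the energies are given in electronic energy, unless something else is named; a barrier is counted from the reactant at its lowest located minimum. The blind forecast that the 3-chlorophenyl member would have the lower barrier holds: the barrier in electronic energy above the reactant at its lowest located minimum at ωB97M-V/def2-TZVP//B3LYP-D3(BJ)/def2-SVP in the gas phase for the difluoromethyl member, 27.7 kcal/mol, is higher than that for the 3-chlorophenyl member, 26.5 kcal/mol. Concerning the size of the gap, the blind forecast of 4.0 kcal/mol for the gap by which the 3-chlorophenyl member would lie below the other, both barriers taken in electronic energy above the reactant at its lowest located minimum at ωB97M-V/def2-TZVP//B3LYP-D3(BJ)/def2-SVP in the gas phase, came out 2.8 kcal/mol too large. In the calculation, the barrier in electronic energy above the reactant at its lowest located minimum at ωB97M-V/def2-TZVP//B3LYP-D3(BJ)/def2-SVP in the gas phase of the 3-chlorophenyl member lies 1.2 kcal/mol below that of the difluoromethyl member.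

Now we look at each transition state. The varied group stands on C7, and C7 is one end of the breaking bond. The bond to ask about next is O2-C7. Bond orders are Wiberg bond orders in the IAO basis, at B3LYP-D3(BJ)/def2-SVP. For this bond, the share of its change in bond order that O2-C7 has made at the transition state of the 3-chlorophenyl member, 59%, is larger than that at the transition state of the difluoromethyl member, 52%. Along the path as a whole, the transition state is central in both members.

Where does the step end? We arrive at the open-chain products, `C/[C:7](=[CH:9]/[CH:4]=[O:2])C(F)F` and `C/[C:7](=[CH:9]/[CH:4]=[O:2])c1cccc(Cl)c1`, with O2 now a carbonyl oxygen on C4. For these two ends of the path, the reaction energy in electronic energy between the separate, relaxed molecules of the two sides at ωB97M-V/def2-TZVP//B3LYP-D3(BJ)/def2-SVP in the gas phase for the difluoromethyl member, -19.4 kcal/mol, is higher than that for the 3-chlorophenyl member, -23.9 kcal/mol.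

We have one more pair of barriers on the board. For the level that supplied the geometries, the barrier in electronic energy above the reactant at its lowest located minimum at B3LYP-D3(BJ)/def2-SVP in the gas phase for the difluoromethyl member, 24.8 kcal/mol, is higher than that for the 3-chlorophenyl member, 21.9 kcal/mol.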